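`COC(OC)[CH2:7][OH:3].C1C[C:6](=[O:4])C1>>COC(OC)[CH:7]=[O:3].C1C[CH:6]([OH:4])C1`

`COC[CH2:7][OH:3].C1C[C:6](=[O:4])C1>>COC[CH:7]=[O:3].C1C[CH:6]([OH:4])C1`

Taken from left to right as drawn, the one reaction is an uncatalysed transfer of two hydrogens from an alcohol to a carbonyl group and so is the other.

The single change between the two reactions is the group on C7: dimethoxymethyl in the dimethoxymethyl member, methoxymethyl in the methoxymethyl member. In dimethoxymethyl the carbon bonded to C7 bears two methoxy groups and one hydrogen, in methoxymethyl one methoxy group and two hydrogens. The left-hand side of each reaction holds two molecules. One is a primary alcohol, in which C7 carries the group, O3 with its hydrogen H3, the hydrogen H7 and one further hydrogen. The other is cyclobutanone, with C6 as its carbonyl carbon and O4 as its oxygen. The right-hand side holds an aldehyde and cyclobutanol. Two bonds form in each member, H7-C6 and H3-O4, and two break, H7-C7 and O3-H3. C7-O3 rises to a double bond, and C6-O4 drops to a single bond. On both sides the changed group stands on C7, an atom whose bonds change, and its methoxy groups sit on the carbon next to C7. The group belongs to the molecule that holds C7 and O3; C6 and O4 lie in the other molecule of each side.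

The four numbers rest on the structures optimised at B3LYP-D3(BJ)/def2-SVP, on which the harmonic frequencies are computed at the same level; two reaction energies within 1.0 kcal/mol of each other are too close to call; otherwise the more negative one is named as the lower; the reaction energies compared come from the single level B3LYP-D3(BJ)/def2-SVP, for the gas phase; right-hand side less left-hand side, taken between the separate, relaxed molecules of the two sides: that is either member's reaction energy; the conditions behind a free energy are an ideal gas at 1 atm for each molecule, and 298.15 K.

The dimethoxymethyl member has a reaction energy of 10.2 kcal/mol in electronic energy, the methoxymethyl member one of 8.9 kcal/mol; the two differ by 1.3 kcal/mol, with the methoxymethyl member the lower.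

For the reaction energy in free energy the calculation returns 10.3 kcal/mol for the dimethoxymethyl member and 9.8 kcal/mol for the methoxymethyl member; with a difference of 0.5 kcal/mol no lower member is named.

The difference, the methoxymethyl member's reaction energy less the dimethoxymethyl member's, is what a formal exchange would cost or give: the methoxymethyl member's reaction forwards together with the dimethoxymethyl member's backwards.

Between electronic energy and free energy the shifts in reaction energy are +0.1 kcal/mol for the dimethoxymethyl member, +0.9 kcal/mol for the methoxymethyl member; the difference between the two changes by 0.8 kcal/mol, from -1.3 kcal/mol to -0.5 kcal/mol.

From 215 reactions of this class 242 pairs were formed and counted: a reaction energy shifts by 0.9 kcal/mol in the median, a difference by 0.4 kcal/mol (sizes only); eight in ten differences change by 0.9 kcal/mol at most; for the 153 pairs that can be ranked in electronic energy, the ranking in free energy is the same in 142, reversed in none and too close to call in 11; that count includes this pair.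

If a further pair from the class is to be judged, the difference in free energy can be put equal to the one in electronic energy, a rule that is off by 0.9 kcal/mol or less eight times out of ten; the lower member stays the lower in 142 of 153 pairs that can be ranked; the 0.4 kcal/mol of a difference compares with 0.9 kcal/mol for a reaction energy on its own: at least double; agreement between the two settings is counted; the accuracy of the harmonic treatment is a separate matter.

In this pair the difference changes by 0.8 kcal/mol, within the rule's 0.9 kcal/mol; and a ranking is possible in electronic energy (the methoxymethyl member lower) but not in free energy.

How often such an estimate holds was counted on some computed cases of the class; for further cases it may hold less often.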